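On the left of `CCOC(=O)/[CH:2]=[CH:4]\[CH2:7][O:6][C:8]#[N:3]>>CCOC(=O)[C@H:2]([CH:4]=[CH2:7])[N:3]=[C:8]=[O:6]`, an ethyl ester group sits on C2, one end of the double bond C4-C2. The other end, C4, is joined to the methylene carbon C7, which bears O6, and O6 carries the cyano group made up of C8 and N3. On the right, N3 is bonded to C2, which still bears the ester group, and C8 and O6 complete the isocyanate group on N3. N3-C2 forms, O6-C7 breaks, C4-C2 drops to a single bond, N3-C8 drops from a triple to a double bond, and C7-C4 and O6-C8 each rise to a double bond.

As drawn, from left to right, this step is a [3,3]-sigmatropic rearrangement of an allylic cyanate or thiocyanate to an isocyanate or isothiocyanate.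

At the transition state the reacting atoms form a ring of six atoms, and the shape is s-cis: the non-reacting carbonyl group on C2 has its oxygen on the same side of its bond to C2 as the double bond C4-C2.

The forecaster reasoned that the carbon-oxygen bond to be broken was a weak allylic one. It expected the isocyanate linkage to be far more stable than the cyanate linkage. It judged that this would supply a large driving force. The forecaster concluded that the barrier should be low. It reasoned that the ester would lose its conjugation with the double bond in the product. It expected a clearly downhill reaction, somewhat less exothermic than a bare cyanate shift because of that lost conjugation.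

Here the level is ωB97M-V/def2-TZVP//B3LYP-D3(BJ)/def2-SVP in the gas phase, energies are told in electronic energy and a barrier is measured from the reactant at its lowest located minimum, save where something else is named. The calculation finds a 20.4 kcal/mol barrier above the reactant at its lowest located minimum, in electronic energy at ωB97M-V/def2-TZVP//B3LYP-D3(BJ)/def2-SVP in the gas phase. The blind forecast of 22.0 kcal/mol for the barrier in electronic energy above the reactant at its lowest located minimum at ωB97M-V/def2-TZVP//B3LYP-D3(BJ)/def2-SVP in the gas phase came out 1.6 kcal/mol too high, which counts as a hit.

From where is this climb counted? The count may also start from the path itself, and that gives a 20.4 kcal/mol barrier above the minimum at the reactant end of the path, in electronic energy at ωB97M-V/def2-TZVP//B3LYP-D3(BJ)/def2-SVP in the gas phase.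

The next question is what a change of level does while the geometries stay in place. On the geometries optimised at B3LYP-D3(BJ)/def2-SVP, the saddle point's and those of the minima on both sides, the barrier in electronic energy above the reactant at its lowest located minimum in the gas phase comes to 16.1 kcal/mol at B3LYP-D3(BJ)/def2-SVP, 15.0 kcal/mol at B3LYP-D3(BJ)/6-31G(d), 14.0 kcal/mol at B3LYP-D3(BJ)/def2-TZVP and 20.4 kcal/mol at ωB97M-V/def2-TZVP. Beside that comparison stand two shifts. From B3LYP-D3(BJ)/def2-SVP to B3LYP-D3(BJ)/6-31G(d)//B3LYP-D3(BJ)/def2-SVP the barrier, counted from the reactant at its lowest located minimum, falls by 1.1 kcal/mol; both barriers are in electronic energy in the gas phase. In the same way, from B3LYP-D3(BJ)/def2-SVP to B3LYP-D3(BJ)/def2-TZVP//B3LYP-D3(BJ)/def2-SVP the barrier, counted from the reactant at its lowest located minimum, falls by 2.1 kcal/mol; both barriers are in electronic energy in the gas phase.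

What remains is where the step leads: the product `C=C[C@H](N=C=O)C(=O)OCC`. The step ends with a -24.7 kcal/mol reaction energy between the minima at the two ends of the path, in electronic energy at ωB97M-V/def2-TZVP//B3LYP-D3(BJ)/def2-SVP in the gas phase. The step also shows a -26.2 kcal/mol reaction energy between the minima at the two ends of the path, in electronic energy at B3LYP-D3(BJ)/def2-SVP in the gas phase. Its reactant and product show a -26.9 kcal/mol reaction energy between the reactant and the product, each at its lowest located minimum, in electronic energy at ωB97M-V/def2-TZVP//B3LYP-D3(BJ)/def2-SVP in the gas phase. The blind forecast of -19.0 kcal/mol for the reaction energy in electronic energy between the reactant and the product, each at its lowest located minimum at ωB97M-V/def2-TZVP//B3LYP-D3(BJ)/def2-SVP in the gas phase came out 7.9 kcal/mol too high.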